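The pentafluorophenyl member: `C[N+:9]([B-:1](F)(F)[CH2:8][C:3](c1c(F)c(F)c(F)c(F)c1F)=[CH2:5])=[CH2:7]>>C[N:9]([B:1](F)F)[CH2:7][CH2:5][C:3](c1c(F)c(F)c(F)c(F)c1F)=[CH2:8]`. The 3-cyanophenyl member: `C[N+:9]([B-:1](F)(F)[CH2:8][C:3](c1cccc(C#N)c1)=[CH2:5])=[CH2:7]>>C[N:9]([B:1](F)F)[CH2:7][CH2:5][C:3](c1cccc(C#N)c1)=[CH2:8]`. The two reactions shown share their class: either one, taken from left to right as drawn, is a transfer of the allyl group from boron to the imine carbon within the adduct of an allylborane with an imine, over a ring of six, giving an aminoborane.

Single change between the two structures: the aryl group on C3, pentafluorophenyl in the pentafluorophenyl member, 3-cyanophenyl in the 3-cyanophenyl member.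

Left-hand side of either member: one molecule with two formal charges. B1 carries the minus charge and two fluorines, and is bonded to C8 and N9. N9 carries the plus charge and a methyl group, and is double-bonded to C7, a methylene end. C8 is a methylene joined to C3, and C3 is double-bonded to C5, the other methylene end.

Right-hand side of either member: again one molecule, now with no formal charges. Boron has three neighbours: its two fluorines and N9. A chain runs from N9 through C7 and C5 to C3, and C8 is now the methylene end.

Bond changes in both members: C5-C7 forms and C8-B1 breaks. C3-C8 rises to a double bond. C5-C3 drops to a single bond, and N9-C7 drops to a single bond.

Where the group sits: directly on C3 on both sides, so on an atom whose bonds change, and next to C5 and C8. In the pentafluorophenyl member, fluorines occupy all five ring carbons other than the one bonded to C3. In the 3-cyanophenyl member, the cyano group stands two ring bonds away from that carbon.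

The structures of reactants and products were optimised once, at B3LYP-D3(BJ)/def2-SVP, and both levels use them; neither the kind of energy nor the medium changes: each number is an electronic reaction energy in the gas phase; right-hand side less left-hand side, taken between the reactant and the product, each at its lowest located minimum: that is either member's reaction energy; lower means more negative or less positive, and a lower member is named only where the two differ by more than 1.0 kcal/mol. At B3LYP/def2-SVP, -21.3 kcal/mol is computed as the reaction energy of the pentafluorophenyl member, -23.4 kcal/mol as that of the 3-cyanophenyl member; the 3-cyanophenyl member's reaction energy is the lower of the two, by 2.1 kcal/mol. Taken at B3LYP-D3(BJ)/def2-SVP, the reaction energy is -23.8 kcal/mol in the pentafluorophenyl member's case and -24.0 kcal/mol in the 3-cyanophenyl member's; neither is named as the lower, since 0.2 kcal/mol is too close to call. The difference, the 3-cyanophenyl member's reaction energy less the pentafluorophenyl member's, is itself a reaction energy: that of a formal exchange, the 3-cyanophenyl member's reaction run forwards and the pentafluorophenyl member's run backwards. As the level changes, the pentafluorophenyl member's reaction energy shifts by -2.5 kcal/mol, the 3-cyanophenyl member's by -0.6 kcal/mol: the difference goes from -2.1 kcal/mol to -0.2 kcal/mol, a change of 1.9 kcal/mol. The count for this class covers 182 pairs built from 134 reactions: 0.6 kcal/mol is the median size of a difference's change, 0.6 kcal/mol that of a reaction energy's shift; in eight pairs out of ten the change is 1.5 kcal/mol or less; a lower member is named at B3LYP/def2-SVP in 123 pairs; at B3LYP-D3(BJ)/def2-SVP that member stays lower in 85, gives way in 3, and the call is too close in 35; the pairs counted for the class include this pair. In the case of one more pair from this class, take the difference at B3LYP-D3(BJ)/def2-SVP to be its value at B3LYP/def2-SVP: within 1.5 kcal/mol of that value eight times out of ten; of the 123 ranked pairs the ranking survives in 85; here the difference is no steadier than a single reaction energy, whose median shift is 0.6 kcal/mol against 0.6 kcal/mol; whether either level is right in itself, these counts do not say. This pair: a change of 1.9 kcal/mol in the difference, outside the 1.5 kcal/mol that covers eight pairs in ten; and a ranking is possible at B3LYP/def2-SVP (the 3-cyanophenyl member lower) but not at B3LYP-D3(BJ)/def2-SVP.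

How often such an estimate holds was counted on some computed cases of the class; for further cases it may hold less often.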